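`CN(C)[C:9]([O:1][CH2:6][C:5](Br)=[CH2:7])=[S:2]`

A dimethylamino group sits on C9 and a bromine atom on C5 in the reaction `CN(C)[C:9]([O:1][CH2:6][C:5](Br)=[CH2:7])=[S:2]>>CN(C)[C:9](=[O:1])[S:2][CH2:7][C:5](Br)=[CH2:6]`. As drawn, from left to right, this step is a concerted [3,3] rearrangement of an O-allylic thiono compound to the S-allylic thiolo compound. In the reactant `[CH2:7]=[C:5](Br)[CH2:6][O:1][C:9](=[S:2])N(C)C`, C9 bears O1 by a single bond and the sulfur S2 by a double bond. O1 links C9 to the methylene carbon C6, which is bonded to C5, the middle carbon of the allylic chain. C5 carries the terminal methylene carbon C7 by a double bond. S2-C7 forms, joining the sulfur to the terminal carbon, and O1-C6 breaks. At the saddle point the reacting atoms form a ring of six atoms, in a chair shape. C9-O1 rises to a double bond and S2-C9 drops to a single bond. C6-C5 rises to a double bond and C5-C7 drops to a single bond. In the product `[CH2:6]=[C:5](Br)[CH2:7][S:2][C:9](=[O:1])N(C)C`, C9 bears a carbonyl oxygen and the sulfur S2, S2 bears the methylene carbon C7, and C6 is now the terminal methylene carbon on the bromine-bearing C5. Counted from the reactant at its lowest located minimum: electronic energies, gas phase, geometries from B3LYP-D3(BJ)/def2-SVP throughout. From B3LYP-D3(BJ)/def2-SVP to B3LYP-D3(BJ)/def2-TZVP this step's barrier goes from 29.6 kcal/mol to 28.2 kcal/mol: by -1.4 kcal/mol. Its class, 201 steps computed alike, has a median of -1.4 kcal/mol for that change, with eight of ten from -2.1 kcal/mol to -0.8 kcal/mol: this step lies inside that span. The barrier at B3LYP-D3(BJ)/def2-TZVP of a next step computed alike is estimated by its barrier at B3LYP-D3(BJ)/def2-SVP with the class's median added, give or take 0.7 kcal/mol: of the steps counted, eight of ten or more bear that out. If nothing is added, this step's barrier at B3LYP-D3(BJ)/def2-SVP is 1.4 kcal/mol off the one at B3LYP-D3(BJ)/def2-TZVP; the class's median added gives a sum of 28.2 kcal/mol, 0.0 kcal/mol away: within the allowance. This step belongs to the 201 steps counted.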